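How far is the barrier of this step corrected, and what margin do I keep on a further step like it?

Let us take it patiently, starting from the groups that the drawing puts on and next to the reacting atoms: `CNC[C:8](C)(N)[CH2:9][NH2:5]>>[NH2+:5]=[CH-:9].CNC[CH:8](C)N`. A carbon-hydrogen bond forms, a carbon-carbon bond breaks, a carbon-hydrogen bond breaks and a carbon-nitrogen single bond becomes a double bond: this step and the other members of its class, steps that start from one molecule, taken from two public data sets and computed anew, share this pattern of bonds. The sorting looks at the changing bonds and at which of them share an atom, at nothing beyond in the molecule; the members hold up to 10 non-hydrogen atoms.

The reactant `CNC[C:8](C)(N)[CH2:9][NH2:5]` is one open-chain molecule with three amino nitrogens. C8 carries no hydrogen: it bears a methyl group, a primary amino group, a methylaminomethyl arm and C9. C9 is a methylene carbon that carries the primary amino nitrogen N5 and two hydrogens, one of them the named H9. In the step, C8-C9 breaks, and this separates the molecule into two products. C9-H9 breaks and C8-H9 forms, while C9-N5 rises to a double bond. At the saddle point, three of the four named atoms form a ring, and the other lies outside it. The product `[CH-:9]=[NH2+:5]` is a two-atom fragment: across the new double bond, C9 has one hydrogen and a formal negative charge, and N5 has two hydrogens and a formal positive charge. The product `CNC[CH:8](C)N` is a diamine in which C8 bears the former H9 at the place where C9 stood.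

In this class one molecule passes through the saddle point; its barriers here are measured from the minimum at the reactant end of the path, at B3LYP-D3(BJ)/def2-SVP, gas phase, on that level's own geometries and harmonic frequencies. No vibration is ever at rest; what all of them keep at absolute zero is the zero-point energy, and its change enters the barrier. This step's barrier is 74.5 kcal/mol in electronic energy and 69.5 kcal/mol with zero-point energy: a correction of -5.0 kcal/mol. Counted over 89 of the class's steps, the correction has a median of -5.0 kcal/mol; the middle four fifths reach from -5.6 kcal/mol to -4.2 kcal/mol; the step told here lies inside that range. For a further step of the class: its electronic barrier less 5.0 kcal/mol, margin 0.8 kcal/mol: enough in at least four of five counted steps. Applied here the rule yields 69.5 kcal/mol, the calculation 69.5 kcal/mol; that leaves 0.0 kcal/mol, which is inside the margin. With the geometries unchanged, a better level, ωB97M-V/def2-TZVP, gives this step an electronic barrier of 82.5 kcal/mol.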